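`O=[C:8]1[O:4][C@@H:2]2[CH:7]=[CH:1][C@@:5]1(C(F)(F)F)[C:3](C(F)(F)F)=[CH:10]2>>O=[C:8]=[O:4].FC(F)(F)[c:5]1[cH:1][cH:7][cH:2][cH:10][c:3]1C(F)(F)F`

`CS[C:3]1=[CH:10][C@@H:2]2[O:4][C:8](=O)[C@@:5]1(C(F)(F)F)[CH:1]=[CH:7]2>>O=[C:8]=[O:4].CS[c:3]1[c:5](C(F)(F)F)[cH:1][cH:7][cH:2][cH:10]1`

Taken from left to right as drawn, the one reaction is a retro-Diels-Alder loss of carbon dioxide from the bicyclic adduct of a 2-pyrone and an alkyne and so is the other.

The trifluoromethyl member and the methylthio member differ at one place: the group on C3 is a trifluoromethyl group in the former and a methylthio group in the latter. On the left-hand side of each reaction stands one bicyclic molecule: a six-membered carbon ring of C5, C1, C7, C2, C10 and C3, with double bonds C1-C7 and C3-C10, spanned between C5 and C2 by the lactone bridge of C8 and O4. C5 bears a trifluoromethyl group. On the right-hand side stand two molecules: carbon dioxide, made up of C8, O4 and the carbonyl oxygen, and a benzene ring built from the six ring carbons. Two bonds break, C5-C8 and C2-O4, and no new bond joins atoms that are apart on the left. O4-C8 rises to a double bond, and C5-C1, C5-C3, C7-C2 and C2-C10, drawn single on the left, gain double-bond character. The changed group stands on neither breaking bond: C3 is the direct neighbour of C5, one end of C5-C8, and lies two bonds from C2, one end of C2-O4. C3 is itself an end of C5-C3. On the right-hand side the group stands on C3, the ring carbon next to C5, and the groups on C3 and C5 are neighbours on the benzene ring.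

Which member has the lower, that is the more negative, reaction energy is said only for differences above 1.0 kcal/mol; reactants and products keep their gas-phase structures, and the solvent model is applied to these in a single-point calculation; either member's reaction energy is a difference between the separate, relaxed molecules of the two sides: right-hand side less left-hand side; the four reaction energies are electronic energies, computed at B3LYP-D3(BJ)/def2-SVP.

The trifluoromethyl member has a reaction energy of -50.4 kcal/mol in the gas phase, the methylthio member one of -47.6 kcal/mol; the difference comes to 2.8 kcal/mol, and the lower value belongs to the trifluoromethyl member.

In a conductor-like polarizable continuum model of acetonitrile the trifluoromethyl member shows a reaction energy of -47.5 kcal/mol, the methylthio member one of -45.0 kcal/mol; the two differ by 2.5 kcal/mol, with the trifluoromethyl member the lower.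

Subtracting the trifluoromethyl member's reaction energy from the methylthio member's gives the energy of a formal exchange: the methylthio member's reaction forwards, the trifluoromethyl member's backwards.

As the medium changes, the trifluoromethyl member's reaction energy shifts by +2.9 kcal/mol, the methylthio member's by +2.6 kcal/mol; the difference was +2.8 kcal/mol and becomes +2.5 kcal/mol: a change of 0.3 kcal/mol.

For this class the count runs over 326 pairs, which draw on 245 reactions: the median shift of a reaction energy is 3.1 kcal/mol in size, the median change of a difference 0.3 kcal/mol; eight in ten differences change by 0.5 kcal/mol or less; for the 247 pairs that can be ranked in the gas phase, the ranking in the conductor-like model of acetonitrile is the same in 234, reversed in none and too close to call in 13; that count includes this pair.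

On a further pair from this class, no correction is applied: the difference in the gas phase is taken over in the conductor-like model of acetonitrile, and eight times out of ten that misses by 0.5 kcal/mol or less; the ranking is kept in 234 of 247 ranked pairs; the 0.3 kcal/mol of a difference compares with 3.1 kcal/mol for a reaction energy on its own: at least double; what is measured is the change of medium, not the error of the continuum model.

This pair: a change of 0.3 kcal/mol in the difference, within the 0.5 kcal/mol that covers eight pairs in ten; and the trifluoromethyl member keeps the lower reaction energy from the gas phase to the conductor-like model of acetonitrile.

How often such an estimate holds was counted on some computed cases of the class; for further cases it may hold less often.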